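`c1(ccc(cc1)C(Nc1c2c(n(cn2)[C@@H]2C[C@@H]3COC[C@H]3[C@H]2CO)ncn1)=O)-[c:4]1[n:6][n:9][c:2]([n:11][n:3]1)C.C1C[CH:8]=[CH:10]1`

A: The substrate's ring holds two carbons and four nitrogens. C2 carries a methyl group, and C4 carries a benzene ring bearing an amide. In the cyclobutene, C8 and C10 each carry one hydrogen and one ring methylene group. The step as drawn is `c1(ccc(cc1)C(Nc1c2c(n(cn2)[C@@H]2C[C@@H]3COC[C@H]3[C@H]2CO)ncn1)=O)-[c:4]1[n:6][n:9][c:2]([n:11][n:3]1)C.C1C[CH:8]=[CH:10]1>>[C@H]12[C@H]([C@H](n3cnc4c(ncnc34)NC(=O)c3ccc(cc3)[C@:4]34[N:3]=[N:11][C@@:2]([N:9]=[N:6]3)(C)[C@@H:10]3CC[C@@H:8]34)C[C@@H]1COC2)CO`

B: Which bonds change in the drawing?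

A: C4-C8 and C2-C10 form, and these two carbons of the substrate's ring become saturated. C8-C10 falls to a single bond. The carbon-nitrogen bonds N3-C4, C4-N6, C2-N11 and C2-N9 drop to single bonds. N11-N3 and N6-N9 each rise to a double bond.

A: As drawn, the step is a cycloaddition of an alkene to a tetrazine, as far as the bicycle that still holds nitrogen.

B: C2 bears the methyl group and C4 bears the benzene ring. Do the two new bonds have equal lengths at the transition state, or does one stretch beyond the other?

A: C4-C8 at the saddle point, 2.18 Å, is longer than C2-C10, 2.12 Å. For comparison, the product side has C4-C8 measuring 1.55 Å in the path's last minimum and C2-C10 measuring 1.54 Å at the path's product end.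

B: How far has each bond changed at the transition state, counting the ring bonds as well?

A: Bond orders (Wiberg) and charges are from GFN2-xTB. The new bonds show a C4-C8 bond order of 0.27 at the saddle and a C2-C10 bond order of 0.31. The cyclobutene's double bond carries a C8-C10 bond order of 1.52. Around C4, the ring has an N3-C4 bond order of 1.23 and a C4-N6 bond order of 1.24. Around C2, it has a C2-N11 bond order of 1.23 and a C2-N9 bond order of 1.23. Between the nitrogens, the ring has an N11-N3 bond order of 1.54 and an N6-N9 bond order of 1.54.

B: Which partner gives electrons to the other?

A: The cyclobutene has given up electron density at the saddle point; the substrate has taken up electron density at the saddle point.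

B: Now the energies. How high is the barrier?

A: Gas-phase electronic energy is meant, counted from the complex of both partners. Both energies and geometries stem from OrbMol v2, which is a neural network potential. The potential was fitted to ωB97M-V/def2-TZVPD. Geometries and energies both include a correction from a small network trained on similar steps at the potential's target DFT level. This step has a barrier of 14.6 kcal/mol. A single arrangement and conformer of the partners was followed, and a lower one may exist.

B: And where does the step finish?

A: The calculation shows a -23.3 kcal/mol reaction energy from one end of the path to the other.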